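`O=[C:3]1[CH2:7][C:5](c2ccccn2)=[C:8](C(F)(F)F)[CH2:2][O:4]1`

Notes to self on this lactone-type ring, starting from the drawing. C5 carries the pyridyl ring, and its neighbour C8 carries the trifluoromethyl group; C5-C8 is the ring double bond. C7 is a methylene carbon between C5 and the carbonyl carbon C3. C2 is a methylene carbon between C8 and the ring oxygen O4. The ring has six atoms.

The step as drawn: `O=[C:3]1[CH2:7][C:5](c2ccccn2)=[C:8](C(F)(F)F)[CH2:2][O:4]1>>O=[C:3]=[O:4].FC(F)(F)[C:8]([C:5](c1ccccn1)=[CH2:7])=[CH2:2]`

The step drawn here, read from left to right, is a retro-hetero-Diels-Alder loss of carbon dioxide from a 3,6-dihydro-2-pyranone to a diene.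

Two bonds break: C7-C3 and C2-O4. On paper, C5-C8 drops to a single bond, while C7-C5, C8-C2 and O4-C3 each rise to a double bond.

The forecaster expected the new carbon-oxygen double bond at C3 to pay for the lost ester linkage and the lost carbon-carbon bond. Conjugation of the new diene with the pyridyl group should help the product, and the trifluoromethyl group should do little for the new double bond at C2. The forecaster thought the two groups on adjacent diene carbons would twist the diene and spoil part of that conjugation. The forecaster concluded that the reaction would run downhill in electronic energy by a limited margin. For the climb, the forecaster reasoned that the cost would lie in two ring bonds breaking before the new carbon-oxygen pi bond was formed. The pyridyl group should ease the transition state a little, while the trifluoromethyl group should do nothing for it.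

Now for numbers. What follows is electronic energy at ωB97M-V/def2-TZVP on geometries from B3LYP-D3(BJ)/def2-SVP in the gas phase wherever nothing else is named, with each barrier counted from the reactant at its lowest located minimum.

The calculation gives a 45.6 kcal/mol barrier in electronic energy above the reactant at its lowest located minimum at ωB97M-V/def2-TZVP//B3LYP-D3(BJ)/def2-SVP in the gas phase.

The blind forecast of 44.0 kcal/mol for the barrier in electronic energy above the reactant at its lowest located minimum at ωB97M-V/def2-TZVP//B3LYP-D3(BJ)/def2-SVP in the gas phase came out 1.6 kcal/mol too low, which counts as a hit.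

Next, the kinds of energy, one at a time. Zero-point energy brings a 43.2 kcal/mol barrier in electronic energy with zero-point energy above the reactant at its lowest located minimum at ωB97M-V/def2-TZVP//B3LYP-D3(BJ)/def2-SVP in the gas phase. Enthalpy brings a 43.2 kcal/mol barrier in enthalpy above the reactant at its lowest located minimum at ωB97M-V/def2-TZVP//B3LYP-D3(BJ)/def2-SVP in the gas phase.

The free energy of activation is the free-energy difference between the saddle point and the reactant, the quantity that enters a rate expression. Here that means a 43.5 kcal/mol barrier in free energy (harmonic, 1 atm) above the reactant at its lowest located minimum at ωB97M-V/def2-TZVP//B3LYP-D3(BJ)/def2-SVP in the gas phase. The low-mode treatment gives a 43.4 kcal/mol barrier in free energy (low modes after Grimme, 1 atm) above the reactant at its lowest located minimum at ωB97M-V/def2-TZVP//B3LYP-D3(BJ)/def2-SVP in the gas phase. A change of standard state brings a 43.5 kcal/mol barrier in free energy (harmonic, 1 M) above the reactant at its lowest located minimum at ωB97M-V/def2-TZVP//B3LYP-D3(BJ)/def2-SVP in the gas phase, and with the low-mode treatment a 43.4 kcal/mol barrier in free energy (low modes after Grimme, 1 M) above the reactant at its lowest located minimum at ωB97M-V/def2-TZVP//B3LYP-D3(BJ)/def2-SVP in the gas phase.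

Now the level of theory, on the same geometries. The barrier in electronic energy above the reactant at its lowest located minimum in the gas phase, always with the saddle point and the minima on both sides as optimised at B3LYP-D3(BJ)/def2-SVP, comes to 40.5 kcal/mol at B3LYP-D3(BJ)/def2-SVP, 40.7 kcal/mol at B3LYP/6-31G(d), 39.3 kcal/mol at B3LYP-D3(BJ)/6-31G(d), 44.1 kcal/mol at ωB97X-D/6-311+G(d,p) and 45.6 kcal/mol at ωB97M-V/def2-TZVP.

Set against B3LYP-D3(BJ)/def2-SVP, B3LYP/6-31G(d)//B3LYP-D3(BJ)/def2-SVP moves the barrier, counted from the reactant at its lowest located minimum, by 0.3 kcal/mol, which counts as about the same, both in electronic energy in the gas phase.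

Next, set against B3LYP-D3(BJ)/def2-SVP, B3LYP-D3(BJ)/6-31G(d)//B3LYP-D3(BJ)/def2-SVP lowers the barrier, counted from the reactant at its lowest located minimum, by 1.2 kcal/mol, both in electronic energy in the gas phase.

Then, set against B3LYP-D3(BJ)/def2-SVP, ωB97X-D/6-311+G(d,p)//B3LYP-D3(BJ)/def2-SVP raises the barrier, counted from the reactant at its lowest located minimum, by 3.6 kcal/mol, both in electronic energy in the gas phase.

Last, where the step leads. The path has a reaction energy in electronic energy between the minima at the two ends of the path at ωB97M-V/def2-TZVP//B3LYP-D3(BJ)/def2-SVP in the gas phase that comes to -2.9 kcal/mol. The geometry's own level has a reaction energy in electronic energy between the minima at the two ends of the path at B3LYP-D3(BJ)/def2-SVP in the gas phase that comes to -3.1 kcal/mol. The products have a reaction energy in electronic energy between the separate, relaxed molecules of the two sides at ωB97M-V/def2-TZVP//B3LYP-D3(BJ)/def2-SVP in the gas phase that comes to 2.3 kcal/mol.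

The blind forecast of -8.0 kcal/mol for the reaction energy in electronic energy between the separate, relaxed molecules of the two sides at ωB97M-V/def2-TZVP//B3LYP-D3(BJ)/def2-SVP in the gas phase came out 10.3 kcal/mol too low.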